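Start with the groups that sit on the reacting atoms, and keep the drawing in front of you: `[CH3:9][OH:7].CC(C)CC/[CH:1]=[N:8]/C>>[CH2:9]=[O:7].CC(C)CC[CH2:1][NH:8]C`. As drawn, from left to right, this step is an uncatalysed transfer of two hydrogens from an alcohol to an imine. What do you find on the alcohol? This molecule is methanol: C9 carries three hydrogens, H9 among them, and O7, and O7 carries H7. And on the imine? C1 carries one hydrogen and a chain of two methylene groups that ends in a carbon with two methyl groups; N8 carries a methyl group and no hydrogen, and C1-N8 is the double bond of the imine. Where do the two hydrogens go? H9 passes from C9 to C1: H9-C9 breaks, and H9-C1 forms. H7 passes from O7 to N8: O7-H7 breaks, and H7-N8 forms. And the bonds between the heavy atoms? C9-O7 rises to a double bond, and C1-N8 drops to a single bond. What molecules do you have at the end? One is formaldehyde, built from C9 and O7. The other is an amine in which N8 carries the former H7, the methyl group and C1, and C1 is now a methylene group that holds the former H9. A solvent model enters by single points alone, on the geometries optimised in the gas phase; each barrier stands above the separated molecules; every barrier here is an electronic energy at B3LYP-D3(BJ)/def2-SVP. This step's barrier stands at 19.0 kcal/mol in the gas phase and at 20.0 kcal/mol in a conductor-like polarizable continuum model of acetonitrile: a change of +1.0 kcal/mol. Looking at all 167 counted steps of this class, a median shift of +1.3 kcal/mol is found, and a span of +0.6 kcal/mol to +1.9 kcal/mol for eight of ten; this step is one of the counted; it lies within that span. Turning to a further step of this class, the barrier in the conductor-like model of acetonitrile is estimated as the one in the gas phase plus 1.3 kcal/mol; the margin that goes with the estimate is 0.7 kcal/mol (so far does the span reach from its median); the margin tells how well the one medium's barrier can stand in for the other's, nothing on the continuum model's accuracy; with 0.7 kcal/mol of margin on 1.3 kcal/mol, eight cases of ten share the sign of the shift, while its size runs from +0.6 kcal/mol to +1.9 kcal/mol. With this step's own numbers the rule reads 19.0 kcal/mol plus 1.3 kcal/mol, or 20.3 kcal/mol; the barrier computed in the conductor-like model of acetonitrile is 20.0 kcal/mol; the gap, 0.3 kcal/mol, lies inside the margin; without the 1.3 kcal/mol of the rule the gap is 1.0 kcal/mol. B3LYP-D3(BJ)/def2-SVP puts this step's gas-phase barrier too low: on the same geometries ωB97M-V/def2-TZVP gives 29.5 kcal/mol.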